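Two bonds have to be made and two broken in `C=[C:8](C)[CH:5]=O.[H]/N=C(\C)[NH2:4]>>[H]/N=C(\C)[NH:4][CH:5]=O.C=[CH:8]C`: H4-C8 forms, N4-C5 forms, N4-H4 breaks and C8-C5 breaks. Sorted by what happens to the bonds, this step stands with steps that start from two molecules, from a public data set, recomputed alike, in which likewise a carbon-hydrogen bond forms, a carbon-nitrogen bond forms, a carbon-carbon bond breaks and a hydrogen-nitrogen bond breaks. The class takes in which changing bonds share an atom and leaves out all else in a structure; in size the members go up to 10 non-hydrogen atoms.

What are the two molecules? One is methacrolein, an aldehyde. Its carbonyl carbon C5 bears one hydrogen and the oxygen, and its third neighbour is C8. C8 is an alkene carbon: it bears a methyl group and holds a double bond to a terminal methylene carbon. The other molecule is acetamidine. Its central carbon bears a methyl group, a doubly bonded imine nitrogen with one hydrogen, and the amino nitrogen N4. N4 carries two hydrogens, and H4 is one of them.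

Where does each reacting atom go? H4 leaves N4 for C8. The formyl group leaves C8 for N4.

What shape do the reacting atoms take at the saddle point? N4, H4, C8 and C5 form a ring of four atoms there.

What comes out? Propene, with the former H4 on C8, and the formyl derivative of acetamidine, with C5 on N4, which now bears one hydrogen.

Geometries from B3LYP-D3(BJ)/def2-SVP; on them electronic energies in the gas phase, barriers from the separated molecules. The barrier of this step: 63.2 kcal/mol at B3LYP-D3(BJ)/def2-SVP; 70.6 kcal/mol at ωB97M-V/def2-TZVP; the move, +7.4 kcal/mol. Over 90 steps of the class, computed alike, that change has a median of +7.3 kcal/mol; its middle eight tenths run from +3.6 kcal/mol to +8.7 kcal/mol: this step lies inside that span. What to allow for on a next step of this class computed alike: 3.7 kcal/mol around the barrier at B3LYP-D3(BJ)/def2-SVP with the class's median added, as in eight of ten or more of these steps. With nothing added this step's barriers at B3LYP-D3(BJ)/def2-SVP and at ωB97M-V/def2-TZVP lie 7.4 kcal/mol apart; adding the median gives 70.5 kcal/mol and leaves 0.1 kcal/mol: within the allowance. The 90 steps counted include this step.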